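`CO[C:7]1=[CH:8][C:6](=O)[C@@H:9]1C[Si](C)(C)C`

One bond has to break, C6-C9, and no new connection between atoms has to form. Three other bonds change their order: C6-C8 rises to a double bond, C7-C9 rises to a double bond, and C8-C7 drops to a single bond.

The starting structure is `CO[C:7]1=[CH:8][C:6](=O)[C@@H:9]1C[Si](C)(C)C`, a four-membered ring with a ring carbonyl, a methoxy group and a trimethylsilylmethyl group. The ring consists of C6, C7, C8 and C9. C6 carries the carbonyl oxygen, C7 carries the methoxy group, C8 bears one hydrogen, and C9 bears one hydrogen and the trimethylsilylmethyl group. Breaking the ring at C6-C9 leaves an open chain. C6 ends between the oxygen and C8, with a double bond to each. The methoxy group stays on C7, and the trimethylsilylmethyl group stays on C9.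

The fork lies in the double bond between C7 and C9. C7 then carries the methoxy group and C8, C9 carries the trimethylsilylmethyl group and a hydrogen, and this arrangement exists in two forms. The E-alkene path leads to `CO/C(C=C=O)=C/C[Si](C)(C)C`, and the Z-alkene path leads to `CO/C(C=C=O)=C\C[Si](C)(C)C`. With labels, the two changes are written `CO[C:7]1=[CH:8][C:6](=O)[C@@H:9]1C[Si](C)(C)C>>CO/[C:7]([CH:8]=[C:6]=O)=[CH:9]/C[Si](C)(C)C` and `CO[C:7]1=[CH:8][C:6](=O)[C@@H:9]1C[Si](C)(C)C>>CO/[C:7]([CH:8]=[C:6]=O)=[CH:9]\C[Si](C)(C)C`. Both paths change the same four bonds, and they differ in the arrangement at the new double bond between C7 and C9.

For following the breaking bond, by bond order is meant the Wiberg bond order in the IAO basis, at B3LYP-D3(BJ)/def2-SVP. How far has C6-C9 come at each transition state? How high does each barrier stand above the shared starting structure, and which path has the lower one? Where do the two reaction energies stand?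

The geometry of the two saddle points comes first. The optimised structures show C6-C9 at 2.17 Å at the E-alkene transition state and C6-C9 at 2.14 Å at the Z-alkene transition state. In terms of bond order, C6-C9 stands at 62% of its change in bond order at the E-alkene transition state, and C6-C9 stands at 56% of its change in bond order at the Z-alkene transition state.

Next come the heights of the two saddle points. For the energies in this text, barriers are counted from the reactant at its lowest located minimum; unless something else is named they are given in electronic energy, in the gas phase, at ωB97M-V/def2-TZVP//B3LYP-D3(BJ)/def2-SVP. Both paths start at `COC1=CC(=O)[C@@H]1C[Si](C)(C)C`, the same structure. Placed on that common scale, going from the E-alkene path to the Z-alkene path lowers the barrier in electronic energy above the reactant at its lowest located minimum at ωB97M-V/def2-TZVP//B3LYP-D3(BJ)/def2-SVP in the gas phase by 5.0 kcal/mol, from 31.4 kcal/mol to 26.4 kcal/mol. The Z-alkene path is favoured over the E-alkene path, of the paths computed.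

What sets the two transition states apart? One point is their position along the path. The E-alkene transition state is late, and the Z-alkene transition state is central. Which of the two has taken the breaking bond further? The share of its change in bond order that C6-C9 has made at the E-alkene transition state, 62%, is larger than that at the Z-alkene transition state, 56%.

And the two open-chain products, which differ in the arrangement at the double bond between C7 and C9? The reaction energy in electronic energy between the separate, relaxed molecules of the two sides at ωB97M-V/def2-TZVP//B3LYP-D3(BJ)/def2-SVP in the gas phase on the Z-alkene path, 6.8 kcal/mol, is higher than that on the E-alkene path, 5.7 kcal/mol.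

The method that supplied the geometries gives its own pair of barriers for the two paths. The barrier in electronic energy above the reactant at its lowest located minimum at B3LYP-D3(BJ)/def2-SVP in the gas phase on the E-alkene path, 28.7 kcal/mol, is higher than that on the Z-alkene path, 22.9 kcal/mol.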